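The forecaster saw the structures of the substrate, the methyl radical and the product, together with the bonds that change, the level and the medium; it saw no number of the calculation. The reaction as drawn is `C1N(C[C@@H]2[C@H]1[C@H]2CNC(c1c2n([cH:5][cH:8][cH:4][cH:2]2)c(C(C)C)n1)=O)C1CCC1.[CH3:3]>>CC(c1n2c([CH:2]=[CH:4][CH:8][C@H:5]2[CH3:3])c(C(NC[C@H]2[C@H]3[C@@H]2CN(C3)C2CCC2)=O)n1)C`. As drawn, the step is an addition of a small carbon radical to a carbon of a six-membered aromatic ring. The substrate is a fused bicycle with one nitrogen shared by both rings, and C5 is the ring carbon bonded to that nitrogen. In the product as drawn, C5 is a saturated carbon that bears C3. C5-C3 is the new bond, and no bond is drawn as breaking.

The forecaster reasoned that the only cost of the addition would be a partial loss of the ring's benzene-like character. It thought that this ring would be much less benzene-like than benzene itself. The forecaster argued that the bridgehead nitrogen shares its lone pair, which would give the ring a diene-like character. It expected the adduct radical to be stabilised by extended delocalisation. The addition should therefore be clearly exothermic, with an early transition state and a lower intrinsic barrier than addition to benzene. Two factors were expected to push the barrier up. The neighbouring isopropyl group should slightly hinder the approaching methyl radical. The nucleophilic methyl radical should also gain little polar help from this electron-rich ring, although the amide-bearing ring might be mildly accepting. The forecaster reasoned that joining two species into one at one atmosphere would add an entropic penalty to the electronic barrier. The forecaster concluded with a single figure for the free energy barrier. The forecaster inferred the C5-C3 distance at the saddle point from the forming bonds of other methyl additions to aromatic rings. It reasoned that an early transition state on this activated ring would stretch that distance slightly.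

Behind both geometries and energies stands a neural network potential named OrbMol v2. Barriers start from the isolated molecules, in gas-phase free energy (Grimme's treatment of low modes, 298 K, 1 atm). The addition of the methyl radical to C5 has a 16.5 kcal/mol barrier; the blind guess of 15.0 kcal/mol for the barrier lay 1.5 kcal/mol too low. The overall step comes with a -19.3 kcal/mol reaction energy, between the separate, relaxed molecules of the two sides. The path began from a single starting conformer.

The geometry comes next. Among the ring bonds, C8-C5, C4-C8 and C2-C4 can be compared across the three structures. The reactant has C8-C5 at 1.35 Å at the path's start, a C4-C8 distance of 1.43 Å at the reactant end and a C2-C4 distance of 1.35 Å at the reactant end. The product has C8-C5 of length 1.50 Å at the path's product end, a C4-C8 distance of 1.36 Å at the path's product end and a C2-C4 distance of 1.41 Å at the product end of the path. The new bond of the product shows C5-C3 measuring 1.53 Å in the path's last minimum. The transition state has a C8-C5 length of 1.37 Å in the transition structure, a C4-C8 distance of 1.42 Å in the transition structure and a C2-C4 distance of 1.36 Å in the transition state. The forming bond in this structure shows C5-C3 measuring 2.31 Å at the transition state. The forecast of 2.32 Å for C5-C3 turned out 0.01 Å too long. The potential mimics ωB97M-V in def2-TZVPD. To agree with DFT on like steps, the energy of the separated reactants was raised by four tenths of a kcal/mol.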